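Exam question: how does the reaction `N#Cc1cccc([C@H:2]2[CH2:1][CH:8]=[N:9]2)c1>>N#Cc1cccc(/[CH:2]=[N:9]\[CH:8]=[CH2:1])c1` run along its path, and where on that path does its transition state lie?

Start with what sits on and next to the reacting atoms. The reactant contains a four-membered ring made of three carbons and one nitrogen. C2 bears one hydrogen and a benzene ring, and that benzene ring carries a cyano group meta to C2. C1 is a methylene group with C2 on one side and C8 on the other. C8 bears one hydrogen and is joined to N9 by a double bond. N9 bears no hydrogen and is joined to C2 by a single bond. The product is an open chain: the benzene ring sits on C2, C2 is double-bonded to N9, N9 is single-bonded to C8, and C8 is double-bonded to C1, which is now a terminal methylene group. The hydrogens stand on the same carbons on both sides, and the benzene ring and the cyano group appear unchanged. Four bonds change. C1-C2 breaks. C1-C8 rises to a double bond. N9-C2 rises to a double bond. C8-N9 drops to a single bond.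

As drawn, from left to right, this step is a four-electron ring opening of a 1-azetine.

Four questions are open. What happens to C1-C2 along the path? Where does the transition state lie? How high is the barrier? In how many stages does the path run?

Unless something else is named, an energy here is an electronic energy at B3LYP-D3(BJ)/def2-SVP in the gas phase, and a barrier is counted from the minimum at the reactant end of the path. Bond orders are Wiberg bond orders in the IAO basis.

The bond to look at is the one joining the methylene carbon to the carbon that bears the benzene ring: 24% into the stretch of the path in which the bonds change, the electronic energy at B3LYP-D3(BJ)/def2-SVP in the gas phase stands at 27.6 kcal/mol above the minimum at the reactant end of the path; C1-C2 is 1.98 Å long (bond order 0.78).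

Where, then, is the top of the path? The transition state lies at 43% of the stretch of the path in which the bonds change. Judged by how far the bond changes have come, the transition state is central.

How high is that top? To reach it the molecule has to pass a 34.8 kcal/mol barrier in electronic energy above the minimum at the reactant end of the path at B3LYP-D3(BJ)/def2-SVP in the gas phase. Right beside it stands a 39.5 kcal/mol barrier in electronic energy above the minimum at the reactant end of the path at ωB97M-V/def2-TZVP//B3LYP-D3(BJ)/def2-SVP in the gas phase.

Where on the path does the breaking bond reach the middle of its change? C1-C2 reaches half of its change at 45% of the stretch of the path in which the bonds change.

And the number of stages? The path runs in one stage.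

The next place to look lies on the other side of the transition state, with the same ring bond in view: 51% into the stretch of the path in which the bonds change, the electronic energy at B3LYP-D3(BJ)/def2-SVP in the gas phase stands at 33.6 kcal/mol above the minimum at the reactant end of the path; C1-C2 is 2.23 Å long (bond order 0.41). At 51% of that stretch the path is not yet at its end: the energy there lies 40.0 kcal/mol above the minimum at the product end of the path. The whole step comes out with a -6.4 kcal/mol reaction energy in electronic energy between the minima at the two ends of the path at B3LYP-D3(BJ)/def2-SVP in the gas phase.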